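Which bonds have to be made and broken in `C=C[CH:9]=[C:7]=O.CCO[CH:5]=[CH2:6]>>C=C[C@@H:9]1[C:7](=O)[C@@H:5](OCC)[CH2:6]1`?

The step drawn here, read from left to right, is a [2+2] cycloaddition of a ketene with an alkene to a cyclobutanone.

Two bonds form, C9-C6 and C7-C5. C9-C7 drops to a single bond, and C5-C6 drops to a single bond. No bond breaks outright, and every atom of the two molecules on the left stands in the one molecule on the right.

What are the two molecules on the left? The first, `C=C[CH:9]=[C:7]=O`, is a ketene with four carbons and one oxygen, and its cumulated double bonds meet at C7. The second, `[CH2:6]=[CH:5]OCC`, is ethyl vinyl ether, with its one double bond between C5 and C6.

What does each reacting atom carry? C9 bears a vinyl group and one hydrogen, and C7 bears the oxygen of the ketene. C5 bears the ethoxy group and one hydrogen, and C6 is a methylene end with two hydrogens.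

What stands on the right? The product `C=C[C@H:9]1[CH2:6][C@H:5](OCC)[C:7]1=O` is a four-membered carbocycle, in which the ketone carbon C7 is bonded to the ethoxy-bearing C5 and the methylene carbon C6 is bonded to the vinyl-bearing C9. C9 and C5 are now stereocentres, each with its configuration fixed in the drawing.

Throughout this class two molecules become one; the two reaction energies told here are taken between the separate, relaxed molecules of the two sides, as the product side's energy less the reactant side's; everything here is at B3LYP-D3(BJ)/def2-SVP in the gas phase, the geometries and harmonic frequencies too; each species counts as an ideal gas at 1 atm, 298.15 K.

The electronic reaction energy of this step, -17.8 kcal/mol, becomes -2.0 kcal/mol in free energy: the correction amounts to +15.8 kcal/mol.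

+13.2 kcal/mol is the entropy term by itself: two freely moving molecules have become one, which trades translation and rotation for vibration; beside the entropy term stands +2.6 kcal/mol of zero-point energy and thermal enthalpy.

For the 22,021 computed steps of whatever class in which two molecules become one, the largest with 28 non-hydrogen atoms, the correction has a median of +18.1 kcal/mol, and four in five lie between +16.1 kcal/mol and +19.7 kcal/mol; for a step whose class is not counted, that gives: electronic reaction energy plus 18.1 kcal/mol, margin 2.0 kcal/mol. That margin comes from the classes counted, most of them cycloadditions, and does not hold for every class: many steps that join two molecules add only about 15 kcal/mol.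

Within the class, over 85 counted steps, the correction has its median at +17.1 kcal/mol; +16.0 kcal/mol to +18.3 kcal/mol holds four of five; this step's own correction lies under that range.

With the class known, add 17.1 kcal/mol to a further step's electronic reaction energy to get the one in free energy, with a margin of 1.2 kcal/mol (how far that range reaches from its median); such a margin covers the correction alone and says nothing of how accurate either reaction energy is.

The coarser rule, worked on this step, gives 0.3 kcal/mol where the calculation has -2.0 kcal/mol: 2.3 kcal/mol apart, outside the coarser rule's margin of 2.0 kcal/mol.

The class's rule, worked likewise: -17.8 kcal/mol plus 17.1 kcal/mol gives -0.7 kcal/mol, 1.3 kcal/mol from the computed -2.0 kcal/mol, outside the class's margin of 1.2 kcal/mol; on this step the class's rule is the closer of the two.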